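`C1COC([C:9]([CH2:2][CH2:6][CH:5]=[CH2:7])=[CH2:3])O1`

Start with the ring of six reacting atoms at the saddle point, a boat: C3, C9, C2, C6, C5 and C7. Where do these atoms stand in the molecule? Take the reaction as drawn: `C1COC([C:9]([CH2:2][CH2:6][CH:5]=[CH2:7])=[CH2:3])O1>>C1COC([C:9](=[CH2:2])[CH2:3][CH2:7][CH:5]=[CH2:6])O1`. Stripped of their labels, the left and right sides are `C=CCCC(=C)C1OCCO1` and `C=CCCC(=C)C1OCCO1`, and you can see at once that these are the same molecule; the labels alone tell the two ends of the step apart. The step drawn here, read from left to right, is a Cope rearrangement.

Walk along the reactant with me. C3 is a methylene end, double-bonded to C9. C9 is joined to C2, a methylene carbon, C2 is joined to C6, another methylene carbon, and C6 is joined to C5. C5 carries one hydrogen and is double-bonded to C7, the second methylene end. You have an open chain of six carbons, with a double bond at each end and two saturated carbons in the middle.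

Which bonds change? C7-C3 forms, joining the two methylene ends. C6-C2 breaks, cutting the chain at its centre. And the double bonds? C5-C6 rises to a double bond, and so does C2-C9. C7-C5 drops to a single bond, and so does C9-C3.

Now walk along the product. C2 is a methylene end, double-bonded to C9, and C6 is a methylene end, double-bonded to C5. C3 and C7 are the two saturated carbons in the middle. The chain has the same pattern as before, with the atoms in traded places: C2 stands where C3 stood, C6 where C7 stood, C3 where C2 stood, and C7 where C6 stood.

What does this step bear at its reacting atoms? Of the six, C9 alone carries a group other than hydrogen: a dioxolane ring. This ring has five members, two oxygens and three carbons, and it is attached through the carbon that lies between the two oxygens. No bond of that ring changes as drawn. The group stays on C9 at both ends of the step: in the reactant it stands next to the C9-C3 double bond, and in the product next to the C2-C9 double bond. C5, the other inner atom of the two double bonds, carries hydrogen alone.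

Counted from the minimum at the reactant end of the path, the energies are electronic, at B3LYP-D3(BJ)/def2-SVP in the gas phase; how far a bond has come is measured by the share made of its change in Wiberg bond order from end to end of the path. 38.0 kcal/mol is the barrier, 0.0 kcal/mol the reaction energy. At the saddle point C7-C3 measures 2.17 Å (bond order 0.43) and C6-C2 measures 2.17 Å (bond order 0.43). The 509 steps of its class, computed alike, have a median of 49% for how far the two forming and breaking bonds have come at the saddle point, and eight of ten lie between 47% and 53%; here it is 50% on the mean: this step lies inside that span. Halved at the median of their reaction energies, -2.0 kcal/mol, these steps show a median of 48% at the saddle points of the half with the lower reaction energies and of 50% in the other half: in this class the bonds have come less far at the saddle points of the steps with the lower reaction energies; this step is of the half with the higher reaction energies. Three classes, computed alike and ordered by their median reaction energies, each with that median and, behind it, the median of how far the bonds have come at its saddle points: a Diels-Alder reaction with an alkyne as the dienophile, 78 steps: -54.9 kcal/mol, 29%; a transfer of two hydrogens from formic acid to a carbonyl group, drawn as one step, 66 steps: -17.7 kcal/mol, 42%; this step's class, 509 steps: -2.0 kcal/mol, 49%. Eight of ten or more of the steps of this step's class keep within 4 points of its median; allow for as much on a next step of the class; less far the lower that next step's reaction energy.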